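`O=c1o[cH:8][cH:1][cH:5][c:2]1C(F)(F)F.c1ccc([C:7]#[CH:3])nc1`

When the group on C7 of the alkyne changes across five members of one cycloaddition, which other quantity changes along with the barrier?

The step, drawn for the 2-pyridyl member, is `O=c1o[cH:8][cH:1][cH:5][c:2]1C(F)(F)F.c1ccc([C:7]#[CH:3])nc1>>O=C1O[C@@H:8]2[CH:1]=[CH:5][C@@:2]1(C(F)(F)F)[C:7](c1ccccn1)=[CH:3]2`. The ring partner, `O=c1o[cH:8][cH:1][cH:5][c:2]1C(F)(F)F`, is the same in all five members. It is a six-membered ring holding one oxygen, with a carbonyl group in the ring and a trifluoromethyl group on the neighbouring ring carbon. That carbon is C2, and C8 is the ring carbon bonded to the ring oxygen. The alkyne brings C7, which bears the varied group, and C3, which bears hydrogen. C2-C7 forms and C8-C3 forms, and these are the two new bonds. C5-C1 rises to a double bond. C2-C5 drops to a single bond, and C1-C8 drops to a single bond. C7-C3 goes from a triple to a double bond.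

What differs sits on C7, the alkyne carbon that bonds to C2. Three members carry a heteroaryl ring joined through a carbon next to a ring heteroatom: 2-pyridyl in `[CH:3]#[C:7]c1ccccn1`, 2-furyl in `[CH:3]#[C:7]c1ccco1` and oxazol-2-yl in `[CH:3]#[C:7]c1ncco1`. The 2-pyridyl ring has six ring atoms, and the 2-furyl and oxazol-2-yl rings have five. In the oxazol-2-yl group, the joining carbon stands between the ring oxygen and the ring nitrogen. The 4-nitrophenyl group, in `[CH:3]#[C:7]c1ccc([N+](=O)[O-])cc1`, is a benzene ring with its nitro group on the ring carbon opposite the joining carbon. The tert-butyl group, in `[CH:3]#[C:7]C(C)(C)C`, has no ring: a carbon bearing three methyl groups is bonded to C7.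

How high are the barriers? The level is ωB97M-V/def2-TZVP//B3LYP-D3(BJ)/def2-SVP in the gas phase and the energies are given in electronic energy, unless something else is named; a barrier is counted from the separated molecules. The barrier in electronic energy above the separated molecules at ωB97M-V/def2-TZVP//B3LYP-D3(BJ)/def2-SVP in the gas phase for the 2-pyridyl member, 22.7 kcal/mol, and that for the 2-furyl member, 22.8 kcal/mol, are about the same. The barrier in electronic energy above the separated molecules at ωB97M-V/def2-TZVP//B3LYP-D3(BJ)/def2-SVP in the gas phase for the 4-nitrophenyl member, 23.6 kcal/mol, and that for the oxazol-2-yl member, 24.4 kcal/mol, are about the same. The highest barrier in electronic energy above the separated molecules at ωB97M-V/def2-TZVP//B3LYP-D3(BJ)/def2-SVP in the gas phase in the series is 26.0 kcal/mol, for the tert-butyl member. Across the members, the calculation finds a range of 3.3 kcal/mol between the lowest and the highest value of the barrier in electronic energy above the separated molecules at ωB97M-V/def2-TZVP//B3LYP-D3(BJ)/def2-SVP in the gas phase in the series.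

Now the reaction energies. In rising order of the reaction energy in electronic energy between the separate, relaxed molecules of the two sides at ωB97M-V/def2-TZVP//B3LYP-D3(BJ)/def2-SVP in the gas phase: the oxazol-2-yl member, -39.2 kcal/mol; the 2-furyl member, -37.7 kcal/mol, and the 2-pyridyl member, -37.7 kcal/mol, about the same; the 4-nitrophenyl member, -36.2 kcal/mol; the tert-butyl member, -32.1 kcal/mol. Does the reaction energy go along with the barrier here? Among the five members, in four of the six pairs that differ in both, the lower barrier in electronic energy above the separated molecules at ωB97M-V/def2-TZVP//B3LYP-D3(BJ)/def2-SVP in the gas phase goes with the lower reaction energy between the separate, relaxed molecules of the two sides, in the other two with the higher: the two do not go one way together.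

Next come the two forming bonds at the transition state. By bond order is meant the Wiberg bond order in the IAO basis, at B3LYP-D3(BJ)/def2-SVP. How far has the reaction come at this point? The transition state is early in all five members. Which of the two forming bonds has come further? At the transition state of the 2-furyl member, C2-C7 is less advanced than C8-C3. In that structure, C2-C7 has covered 10% of the way to its product bond order at the transition state of the 2-furyl member, and C8-C3 has covered 53% of the way to its product bond order. C8-C3 is further along than C2-C7 at the transition state of the tert-butyl member. For this member, C2-C7 has covered 20% of the way to its product bond order at the transition state of the tert-butyl member, and C8-C3 has covered 51% of the way to its product bond order. How evenly do the two bonds change across all five members? In rising order of the synchronicity at the transition state: the 2-furyl member, 0.31; the 2-pyridyl member, 0.43, and the 4-nitrophenyl member, 0.45, and the oxazol-2-yl member, 0.47, about the same; the tert-butyl member, 0.56.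

The last quantity is a distance in the optimised structures, taken at the bond that joins C2 to the carbon bearing the varied group. In rising order of the length of C2-C7 at the transition state: the oxazol-2-yl member, 2.81 Å; the 4-nitrophenyl member, 2.85 Å, and the tert-butyl member, 2.86 Å, about the same; the 2-pyridyl member, 2.90 Å; the 2-furyl member, 3.16 Å. Does the C2-C7 distance go along with the barrier? Among the five members, in four of the five pairs that differ in both, the lower barrier in electronic energy above the separated molecules at ωB97M-V/def2-TZVP//B3LYP-D3(BJ)/def2-SVP in the gas phase goes with the longer C2-C7 distance at the transition state, in the other one with the shorter; in one further pair the barrier differs though that distance does not.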